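The bonds to be made in `CC(=O)N(C)[c:11]1[n:4][n:9][cH:1][n:7][n:8]1.[CH:2]#[CH:6]>>CC(=O)N(C)[C@:11]12[N:4]=[N:9][C@H:1]([N:7]=[N:8]1)[CH:6]=[CH:2]2` are C11-C2 and C1-C6; none has to break outright. As drawn, from left to right, this step is a Diels-Alder reaction of an azine with an alkyne. The azine is a six-membered ring of four nitrogen atoms and two carbon atoms, in which C11 and C1 stand opposite each other. C11 bears an amide nitrogen that carries a methyl group and an acetyl group, and C1 bears a hydrogen. The other reactant is ethyne, with C2 and C6 joined by a triple bond and one hydrogen on each carbon. The new bond C11-C2 joins the substituted ring carbon to one alkyne carbon, and the new bond C1-C6 joins the ring carbon bearing hydrogen to the other alkyne carbon. C2-C6 drops to a double bond. C11-N4, C11-N8, N7-C1 and N9-C1 each drop to a single bond, and N4-N9 and N8-N7 each rise to a double bond. The product is a single bicyclic molecule with C11 and C1 as bridgeheads, linked by three two-atom bridges: N4-N9, N8-N7 and C2-C6. Both bridgeheads are drawn as stereocentres. In this class two molecules become one; the level is B3LYP-D3(BJ)/def2-SVP in the gas phase, for geometries and harmonic frequencies too; both reaction energies are differences between the separate, relaxed molecules of the two sides, product side less reactant side. This step's reaction energy: -35.6 kcal/mol in electronic energy, -32.1 kcal/mol with zero-point energy; the correction is +3.5 kcal/mol. Zero-point energy is what vibrations hold even at absolute zero, and the correction is its change from the reactant side to the product side; two molecules end as one, so free motion has turned into further vibrations, and the product side holds more zero-point energy. Whatever the class, over 30,156 computed steps in which two molecules become one, the largest with 28 non-hydrogen atoms, the corrections have +4.5 kcal/mol as their median, and four in five of them lie from +3.4 kcal/mol to +5.6 kcal/mol; a step of an unknown class can go by the rule by the count of molecules: add 4.5 kcal/mol to its electronic reaction energy, with a margin of 1.1 kcal/mol. That margin comes from the classes counted, most of them cycloadditions, and holds less often outside them. For the 182 steps counted in this class alone the correction has a median of +3.5 kcal/mol and spans +3.0 kcal/mol to +3.9 kcal/mol in four cases of five; this step's own correction lies inside that range. For a further step of the class: add 3.5 kcal/mol to its electronic reaction energy to obtain the one with zero-point energy; margin 0.5 kcal/mol, and at least four in five of the counted corrections lie that near the median; it is the correction's spread that the margin measures: how accurate the reaction energy is at this level is another matter. On this step the rule by the count of molecules gives -31.1 kcal/mol against -32.1 kcal/mol computed: 1.0 kcal/mol apart, inside the count's margin of 1.1 kcal/mol. The class's rule on this step: -35.6 kcal/mol plus 3.5 kcal/mol gives -32.1 kcal/mol, which is the computed value to the tenth; on this step the class's rule is the closer of the two.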